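Start with the drawing and look at what sits on the reacting atoms: `C=CC[N:1]=[N+:2]=[N-:5].CN(C)[C:3]#[C:4]C>>C=CC[n:1]1[n:2][n:5][c:4](C)[c:3]1N(C)C`. The step drawn here, read from left to right, is a 1,3-dipolar cycloaddition of an azide to an alkyne. What do you see on the azide? N1 carries an allyl group, joined through its methylene carbon, while N2 stands between N1 and the end nitrogen N5; as drawn, N2 has a positive formal charge and N5 a negative one. And on the alkyne? C3 carries a dimethylamino group, joined through its nitrogen, and C4 carries a methyl group. Which atom of the azide meets which carbon of the alkyne? You can read that off the labels: N1-C3 forms, and N5-C4 forms. C3-C4 is a triple bond in the alkyne and a bond of the ring in the product. What is new in `C=CC[n:1]1[n:2][n:5][c:4](C)[c:3]1N(C)C`? You now have a five-membered ring of three nitrogens and two carbons, with the allyl group on N1, the dimethylamino group on C3 and the methyl group on C4, and the formal charges of the azide are gone. Barriers from the complex of the two partners, in electronic energy, in the gas phase, on geometries optimised at B3LYP-D3(BJ)/def2-SVP. +1.6 kcal/mol: by so much this step's barrier moves from B3LYP-D3(BJ)/def2-SVP, 15.3 kcal/mol, to B3LYP-D3(BJ)/def2-TZVP, 16.9 kcal/mol. Of its class 93 steps are computed alike: for them that move has a median of +1.9 kcal/mol, and eight of ten lie between +1.3 kcal/mol and +2.4 kcal/mol: this step lies inside that span. The B3LYP-D3(BJ)/def2-TZVP barrier of a next step computed alike is estimated from its B3LYP-D3(BJ)/def2-SVP barrier by adding the class's median, and 0.6 kcal/mol is the allowance: of the steps counted, eight of ten or more bear that out. Before anything is added, this step's two barriers stand 1.6 kcal/mol apart; once the median is added the distance is 0.3 kcal/mol (the sum: 17.2 kcal/mol): within the allowance. This step is itself among the 93 steps counted.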